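`[H]/[N:2]=[C:5](\O)[C:9]#[CH:6].[H][H]`

Six atoms make up the ring in which the bonds change at the saddle point: Ha, Hb, N2, C5, C9 and C6. The imidic acid `[H]/[N:2]=[C:5](\O)[C:9]#[CH:6]` carries an imine nitrogen N2 on C5, and C5 is joined through C9 to the terminal alkyne carbon C6. The hydrogen molecule `[H][H]` spans the two ends of this chain. With labels the step reads `[H]/[N:2]=[C:5](\O)[C:9]#[CH:6].[H][H]>>O[C:5](=[C:9]=[CH2:6])[NH2:2]`. In it C6-Ha forms, N2-Hb forms, and Hb-Ha breaks. Along the chain, C5-N2 drops to a single bond, C5-C9 rises to a double bond, and the triple bond C6-C9 is drawn as a double bond in the product `[CH2:6]=[C:9]=[C:5]([NH2:2])O`, an allene that bears an amino and a hydroxyl group on C5.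

The structures alone leave the cost of this addition open. How high is the barrier, and how does the number differ when other levels are applied to the same set of optimised structures? A convention has to be fixed here: the level is B3LYP-D3(BJ)/def2-SVP in the gas phase and the energies are given in electronic energy, unless something else is named; a barrier is counted from the separated molecules. For the geometry's own level the calculation finds a barrier in electronic energy above the separated molecules at B3LYP-D3(BJ)/def2-SVP in the gas phase that comes to 29.1 kcal/mol.

Three further values remain, and none of them involved a new optimisation. The nearest level by name is the same one with its dispersion term left out, which yields a barrier in electronic energy above the separated molecules at B3LYP/def2-SVP//B3LYP-D3(BJ)/def2-SVP in the gas phase that comes to 31.8 kcal/mol. Against the geometry's own level, in electronic energy in the gas phase, the change from B3LYP-D3(BJ)/def2-SVP to B3LYP/def2-SVP//B3LYP-D3(BJ)/def2-SVP raises the barrier, counted from the separated molecules, by 2.7 kcal/mol.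

The two other levels differ from the first in both parts of their names. One of them returns a barrier in electronic energy above the separated molecules at M06-2X/def2-TZVP//B3LYP-D3(BJ)/def2-SVP in the gas phase that comes to 38.6 kcal/mol. Here, in electronic energy in the gas phase, the change from B3LYP-D3(BJ)/def2-SVP to M06-2X/def2-TZVP//B3LYP-D3(BJ)/def2-SVP raises the barrier, counted from the separated molecules, by 9.5 kcal/mol.

The fourth level assigns to this saddle point a barrier in electronic energy above the separated molecules at ωB97M-V/def2-TZVP//B3LYP-D3(BJ)/def2-SVP in the gas phase that comes to 36.7 kcal/mol. For this final entry, in electronic energy in the gas phase, the change from B3LYP-D3(BJ)/def2-SVP to ωB97M-V/def2-TZVP//B3LYP-D3(BJ)/def2-SVP raises the barrier, counted from the separated molecules, by 7.6 kcal/mol.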